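In `COC(OC)/[C:2](=[C:5](\C)[CH-:9][N+:7]#[C:6]C)[CH3:1]>>COC(OC)[C:2](/[C:5](C)=[CH:9]\[N:7]=[CH:6]\C)=[CH2:1]`, the H1-C6 bond has to be made and the H1-C1 bond has to be broken: what does this step do to the molecule, and how high is its barrier?

The step drawn here, read from left to right, is a [1,6] shift of hydrogen from a methyl group, cis to the dipole on the far carbon of the vinyl group, to the nitrile carbon of a C-vinyl nitrile ylide, giving a 2-azatriene.

The reactant is neutral overall and carries two formal charges: C9, which bears one hydrogen, has the negative charge, and N7, bonded to it, has the positive charge. N7 is triply bonded to C6, and C6 carries a methyl group. On its other side, C9 is attached to C5, which bears a methyl group of its own and is doubly bonded to C2. C2 carries a carbon with two methoxy groups, and it also carries C1, the methyl carbon that holds H1. In the step, H1 passes from C1 to C6. C1-C2 rises to a double bond, C5-C9 rises to a double bond, and C2-C5 drops to a single bond. New in the product are the terminal methylene at C1, the carbon-carbon double bond at C9, and a C6 that bears H1 beside its methyl group and is doubly bonded to N7, with both formal charges gone.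

Counted from the reactant at its lowest located minimum: electronic energies, gas phase, geometries from B3LYP-D3(BJ)/def2-SVP throughout. At M06-2X/def2-TZVP this step's barrier is 13.2 kcal/mol, at ωB97M-V/def2-TZVP 12.5 kcal/mol: a move by -0.7 kcal/mol. The moves of 166 steps computed alike in its class have the median -1.0 kcal/mol; eight of ten moves range from -1.5 kcal/mol to -0.7 kcal/mol: this step lies at the upper edge of that span. The ωB97M-V/def2-TZVP barrier of a next step computed alike is estimated from its M06-2X/def2-TZVP barrier by adding the class's median, and 0.5 kcal/mol is the allowance: among the steps counted the allowance covered eight of ten or more. This step's own barriers, 13.2 kcal/mol at M06-2X/def2-TZVP and 12.5 kcal/mol at ωB97M-V/def2-TZVP, differ by 0.7 kcal/mol; adding the median gives 12.2 kcal/mol and leaves 0.3 kcal/mol: within the allowance. This step is one of the 166 steps counted.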